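The methoxymethyl member is drawn as `CC[O:6][C@@:2]1(CCOC)[N:3]=[N:9]1>>CC[O:6][C:2]CCOC.[N:3]#[N:9]`, and the methoxycarbonyl member as `CC[O:6][C@:2]1(CC(=O)OC)[N:3]=[N:9]1>>CC[O:6][C:2]CC(=O)OC.[N:3]#[N:9]`. The two reactions drawn here belong to one class: read from left to right, each is a loss of dinitrogen from a diazirine to a carbene.

The single change between the two structures lies in the side chain: a methoxymethyl group in the methoxymethyl member, a methoxycarbonyl group in the methoxycarbonyl member. In each reactant, C2, N3 and N9 make up a three-membered ring, with a double bond between N3 and N9. Outside the ring, C2 bears two substituents: an ethoxy group, attached through O6, and a methylene carbon. The changed group stands on that methylene carbon. It is therefore attached to the atom next to C2, and to no reacting atom itself. In both members, C2-N3 and C2-N9 break, the ring opens, and no new bond forms between atoms that were apart. N3 and N9 stay bonded to each other, and the bond between them, drawn double in the ring, is drawn triple in the product. The products are dinitrogen, made up of N3 and N9, and a carbene. Its carbene centre is C2, now with two bonds, one to O6 and one to the methylene carbon, and the changed group stands where it stood in the reactant.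

No structure is optimised anew for either level: the geometries are those of B3LYP-D3(BJ)/def2-SVP; either member's barrier starts from the reactant at its lowest located minimum; no lower barrier is named where the two lie within 1.0 kcal/mol; all barriers here are electronic energies in the gas phase. The barriers at B3LYP/def2-SVP are 29.5 kcal/mol for the methoxymethyl member and 28.6 kcal/mol for the methoxycarbonyl member; at 0.9 kcal/mol apart the two are too close to call. At B3LYP-D3(BJ)/def2-SVP the calculation gives 28.7 kcal/mol for the methoxymethyl member and 27.3 kcal/mol for the methoxycarbonyl member; the gap is 1.4 kcal/mol, and the lower barrier is the methoxycarbonyl member's. The methoxymethyl member's barrier moves by -0.8 kcal/mol from B3LYP/def2-SVP to B3LYP-D3(BJ)/def2-SVP, the methoxycarbonyl member's by -1.3 kcal/mol; taken as the methoxycarbonyl member's barrier less the methoxymethyl member's, the gap is -0.9 kcal/mol at B3LYP/def2-SVP and -1.4 kcal/mol at B3LYP-D3(BJ)/def2-SVP, a move of 0.5 kcal/mol. Taking the counted pairs of the class together, 102 pairs of 78 reactions, the sizes of the moves have these medians: 0.5 kcal/mol for a barrier, 0.4 kcal/mol for a gap; for eight of ten gaps the move is 0.7 kcal/mol or less; among the 61 pairs with a called gap at B3LYP/def2-SVP the order is the same at B3LYP-D3(BJ)/def2-SVP for 55, the other way round for none and too close to call for 6; the count takes in this pair too. If a further pair of this class is in question, take the gap at B3LYP/def2-SVP as the estimate of the gap at B3LYP-D3(BJ)/def2-SVP, usually to within 0.7 kcal/mol; against a gap's 0.4 kcal/mol, a barrier's own median move is 0.5 kcal/mol: more, but not twice as much; the 0.7 kcal/mol comes from the spread of the gaps' moves and says nothing of the error of either level. Worked on this pair: a move of 0.5 kcal/mol, within the allowance of 0.7 kcal/mol; the order of the two is too close to call at B3LYP/def2-SVP and called at B3LYP-D3(BJ)/def2-SVP, with the methoxycarbonyl member the lower.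

How often such an estimate holds was counted on some computed cases of the class; for further cases it may hold less often.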